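In `c1ccc([CH:3]=[N+:2]=[N-:7])cc1.FC(F)(F)[C:6]#[CH:8]>>FC(F)(F)[C:6]1=[CH:8][N:7]=[N:2][C@@H:3]1c1ccccc1`, the diazo carbon C3 bears a phenyl ring and one hydrogen; next to it stands N2 with a formal positive charge, and the terminal nitrogen N7 carries a formal negative charge. On the alkyne, C6 bears a trifluoromethyl group and C8 bears one hydrogen. As drawn, from left to right, this step is a 1,3-dipolar cycloaddition of a diazo compound to an alkyne. The first molecule is phenyldiazomethane, a chain of C3, N2 and N7 linked by double bonds as drawn and attached to the phenyl ring through C3. The second is a terminal alkyne whose triple bond runs between C6 and C8. Two bonds form in this step, and each joins an end of the chain to an end of the alkyne. C3 bonds to C6, the alkyne carbon with the trifluoromethyl group, giving the new bond C3-C6. N7 bonds to C8, the alkyne carbon with the hydrogen, giving the new bond N7-C8. C3-N2 drops to a single bond, and C6-C8 drops from a triple to a double bond. The two nitrogens are drawn doubly bonded on both sides of the arrow, and the formal charges on N2 and N7 are absent from the product. At the saddle point the reacting atoms form a ring of five atoms. The product contains a new five-membered ring of three carbons and two nitrogens, in which C3 is a saturated stereocentre bearing hydrogen and the phenyl ring. Barriers from the separated molecules, in electronic energy, in the gas phase, on geometries optimised at B3LYP-D3(BJ)/def2-SVP. 6.4 kcal/mol at B3LYP-D3(BJ)/def2-SVP, 9.9 kcal/mol at B3LYP-D3(BJ)/def2-TZVP: this step's barrier moves by +3.5 kcal/mol between the two. Eight of ten of the 226 steps of its class computed alike show a move between +1.8 kcal/mol and +4.6 kcal/mol, with a median of +2.8 kcal/mol: this step lies inside that span. The barrier at B3LYP-D3(BJ)/def2-SVP with the class's median added came within 1.8 kcal/mol of the barrier at B3LYP-D3(BJ)/def2-TZVP in eight of ten or more of these steps: allow for as much on a next step of the class. Tried on this step: 9.2 kcal/mol expected, 9.9 kcal/mol found at B3LYP-D3(BJ)/def2-TZVP: off by 0.7 kcal/mol, inside the allowance.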